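`CS[C:5](=[S:3])[O:8][C@@H:1](C(C)=O)[CH2:9]c1ccccc1`

C1 carries its own hydrogen, an acetyl group, the oxygen O8 of a xanthate and the neighbouring carbon C9; C9 carries a phenyl ring and two hydrogens, one of them the named H9. The reaction as drawn: `CS[C:5](=[S:3])[O:8][C@@H:1](C(C)=O)[CH2:9]c1ccccc1>>CS[C:5]([SH:3])=[O:8].CC(=O)/[CH:1]=[CH:9]/c1ccccc1`. As drawn, from left to right, this step is a Chugaev elimination.

On the far side of O8 sits C5, the thiocarbonyl carbon, which bears the thione sulfur S3 and a methylthio group. The reactant is therefore a single molecule: a methyl ketone with the xanthate and a benzyl group both on its alpha carbon C1. C1 is a stereocentre as drawn, and C9 is the methylene between C1 and the phenyl ring. The acetyl group, the methylthio group and the phenyl ring stay out of the list of changing bonds.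

H9-C9 breaks and H9-S3 forms. C1-O8 breaks, and that separates the xanthate part from the carbon chain. C9-C1 rises to a double bond, O8-C5 rises to a double bond, and C5-S3 drops to a single bond. At the saddle point the reacting atoms H9, S3, C5, O8, C1 and C9 form a ring of six atoms, and the acetyl carbonyl group is s-cis to the forming C9-C1 double bond.

Two molecules come out of one. The first is an enone: C1 now bears one hydrogen and the acetyl group, C9 bears one hydrogen and the phenyl ring, and these two groups are drawn trans across the new double bond. In the second, C5 is a carbonyl carbon with O8, and it bears the methylthio group and a thiol, S3 with the former H9 on it.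

Electronic energies in the gas phase, barriers from the reactant at its lowest located minimum; both levels on geometries from B3LYP-D3(BJ)/def2-SVP. This step's barrier is 42.5 kcal/mol at M06-2X/def2-TZVP and 41.9 kcal/mol at ωB97M-V/def2-TZVP: it moves by -0.6 kcal/mol. Over 94 steps of the class, computed alike, that change has a median of -1.6 kcal/mol; its middle eight tenths run from -2.0 kcal/mol to -1.1 kcal/mol: this step lies over the upper end of that span. In eight of ten or more of these steps the class's median, added to the barrier at M06-2X/def2-TZVP, gave the barrier at ωB97M-V/def2-TZVP to within 0.5 kcal/mol: on a next step of the class computed alike allow for that much. For this step the sum did not come within the allowance: 40.9 kcal/mol, 1.0 kcal/mol from its barrier at ωB97M-V/def2-TZVP; without the median added the miss is 0.6 kcal/mol; this step is itself among the 94 steps counted.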